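A: The bonds to make and break can be read from `CO[B:9](OC)[CH2:8][C:1](C(C)(C)C)=[O:5]>>CO[B:9](OC)[O:5][C:1](C(C)(C)C)=[CH2:8]`. B9-O5 forms and B9-C8 breaks.

B: Is that the whole change in bonding as drawn?

A: C8-C1 rises to a double bond and C1-O5 drops to a single bond. On the left, B9 carries C8 and two methoxy groups; on the right, it carries O5 and those two methoxy groups. The tert-butyl group stays on C1 throughout, and C8 ends as a terminal methylene.

A: As drawn, from left to right, this step is a 1,3-shift of boron from carbon to oxygen in an alpha-boryl ketone.

B: Then three things are open. How high is the saddle point between these two ends? From where is that height counted? And how does the number respond when the method changes on the same geometries?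

A: We need a convention for the first of those. Unless something else is named, an energy here is an electronic energy at ωB97M-V/def2-TZVP on geometries from B3LYP-D3(BJ)/def2-SVP in the gas phase, and a barrier is counted from the reactant at its lowest located minimum. For this one molecule, the calculation gives a barrier of 25.6 kcal/mol in electronic energy above the reactant at its lowest located minimum at ωB97M-V/def2-TZVP//B3LYP-D3(BJ)/def2-SVP in the gas phase.

B: There is a single reactant here, with no two partners to separate. Does the path offer a starting point of its own?

A: It does, at its reactant end. The calculation finds a barrier of 25.6 kcal/mol in electronic energy above the minimum at the reactant end of the path at ωB97M-V/def2-TZVP//B3LYP-D3(BJ)/def2-SVP in the gas phase.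

B: Now the methods. What comes out when the structures stay fixed?

A: With the saddle point and the minima on both sides kept as optimised at B3LYP-D3(BJ)/def2-SVP, the barrier in electronic energy above the reactant at its lowest located minimum in the gas phase comes to 28.3 kcal/mol at B3LYP-D3(BJ)/def2-SVP, 29.4 kcal/mol at B3LYP-D3(BJ)/def2-TZVP, 29.6 kcal/mol at ωB97X-D/6-311+G(d,p), 27.4 kcal/mol at ωB97X-D/def2-SVP and 25.6 kcal/mol at ωB97M-V/def2-TZVP.

B: And what is each shift against the method that produced the geometries?

A: Going from B3LYP-D3(BJ)/def2-SVP to B3LYP-D3(BJ)/def2-TZVP//B3LYP-D3(BJ)/def2-SVP, in electronic energy in the gas phase, raises the barrier, counted from the reactant at its lowest located minimum, by 1.1 kcal/mol. Going from B3LYP-D3(BJ)/def2-SVP to ωB97X-D/6-311+G(d,p)//B3LYP-D3(BJ)/def2-SVP, in electronic energy in the gas phase, raises the barrier, counted from the reactant at its lowest located minimum, by 1.3 kcal/mol.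

B: One method remains.

A: Going from B3LYP-D3(BJ)/def2-SVP to ωB97X-D/def2-SVP//B3LYP-D3(BJ)/def2-SVP, in electronic energy in the gas phase, moves the barrier, counted from the reactant at its lowest located minimum, by 0.9 kcal/mol, which counts as about the same.

B: Where does the step lead, once boron sits on oxygen?

A: The step has a -10.8 kcal/mol reaction energy in electronic energy between the minima at the two ends of the path at ωB97M-V/def2-TZVP//B3LYP-D3(BJ)/def2-SVP in the gas phase. The path shows a -10.3 kcal/mol reaction energy in electronic energy between the minima at the two ends of the path at B3LYP-D3(BJ)/def2-SVP in the gas phase.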